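Take the drawn structures and ask what sits on the atoms that must react: `O=[N+]([O-])/[CH:7]=[CH:5]/[CH:4]=[CH2:1].CC(=O)[C:2](C)=[CH2:8]>>CC(=O)[C@:2]1(C)[CH2:1][CH:4]=[CH:5][C@@H:7]([N+](=O)[O-])[CH2:8]1`. Partner A is `[CH2:1]=[CH:4]/[CH:5]=[CH:7]/[N+](=O)[O-]`, which bears C1, C4, C5 and C7, and partner B is `[CH2:8]=[C:2](C)C(C)=O`, which bears C2 and C8. You can read the substituents straight off the page. A nitro group sits on C7, at one end of the four-carbon chain of partner A, and C1 at the other end is a plain methylene end. In partner B, C2 carries a methyl group and an acetyl group, and C8 is a plain methylene end.

As drawn, from left to right, this step is a Diels-Alder reaction.

Which bonds have to change? Two new bonds form, C1-C2 and C7-C8, and a ring of six atoms closes. C4-C5 rises to a double bond, while C1-C4, C5-C7 and C2-C8 each drop to a single bond.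

What might you guess from the drawing alone? The forecaster reasoned, mistakenly on both counts, that C7 should be the most electrophilic carbon of the chain and that C8 should be the electron-richer carbon of partner B (in fact the nitro group makes C1 and C5 the electrophilic carbons of the chain, and C8 is the electron-poor β carbon of the enone). It concluded that C7-C8 should be the shorter bond and the one further along. It thought the two groups on C2 should keep C1-C2 long. The forecaster judged the pairing mismatched and sluggish because both partners should be electron poor, and it expected the methyl group on C2 to add further cost to the barrier.

Now go to the saddle point. How far apart are the carbons that must bond? In the optimised structure you find C1-C2 at 2.42 Å and C7-C8 at 2.13 Å at the transition state. For the bond at the nitro-bearing carbon, the forecast of 2.12 Å for C7-C8 was 0.01 Å too short, which counts as a hit. The forecast of 2.50 Å for C1-C2 was 0.08 Å too long, which counts as a hit.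

How far has each bond come? To judge that, you need a definition: by bond order is meant the Wiberg bond order in the IAO basis, by charge the IAO charge, at B3LYP-D3(BJ)/def2-SVP. The bond order of C1-C2 at the transition state, 0.27, is smaller than that of C7-C8, 0.40. In terms of progress, C1-C2 has made 28% of its change in bond order at the transition state, and C7-C8 has made 40% of its change in bond order. Which of the two is further along, then? The blind forecast that C7-C8 would be further along than C1-C2 at the transition state has the numbers leaning in its favour: they put C7-C8 ahead, though not by enough on every measure for a firm call.

Where does this point lie between the two ends of the path? The two forming bonds have made 34% of their change in bond order on average at the transition state, and the saddle point is early. Does anything stand between the two ends, then? The path has a single stage.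

Now for the energies, and you need to know what they are. Note this convention: what follows is electronic energy with zero-point energy at ωB97M-V/def2-TZVP on geometries from B3LYP-D3(BJ)/def2-SVP in the gas phase wherever nothing else is named, with each barrier counted from the separated molecules. How high is the climb? The calculation arrives at a barrier of 20.4 kcal/mol in electronic energy with zero-point energy above the separated molecules at ωB97M-V/def2-TZVP//B3LYP-D3(BJ)/def2-SVP in the gas phase. The blind forecast of 26.0 kcal/mol for the barrier in electronic energy with zero-point energy above the separated molecules at ωB97M-V/def2-TZVP//B3LYP-D3(BJ)/def2-SVP in the gas phase was 5.6 kcal/mol too high.

Does a polar medium change the picture? Take acetonitrile as the test case: going from the gas phase to the SMD (solvation model based on density) continuum model of acetonitrile at B3LYP-D3(BJ)/def2-SVP, in electronic energy, moves the barrier, counted from the separated molecules, by 0.6 kcal/mol, which counts as about the same.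

And where does the step end, once the ring has closed? For the whole step, the calculation reports a reaction energy in electronic energy with zero-point energy between the separate, relaxed molecules of the two sides at ωB97M-V/def2-TZVP//B3LYP-D3(BJ)/def2-SVP in the gas phase that comes to -40.6 kcal/mol.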